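`CN(C)C(=O)[C:1]1=[C:8](Cl)[CH2:7][S:4](=O)(=O)[CH2:6]1`

Let us start with what sits where on the board. The ring we have drawn has five members. Sulfur S4 carries two oxygens and is bonded to two methylene carbons, C6 and C7, and neither of these carries a substituent. The ring double bond joins C1 and C8. The dimethylamide group sits on C1, next to C6, and the chlorine sits on C8, next to C7. So both substituents stand on the alkene carbons, one bond away from the carbons that hold the sulfur.

Here is the whole step as drawn: `CN(C)C(=O)[C:1]1=[C:8](Cl)[CH2:7][S:4](=O)(=O)[CH2:6]1>>CN(C)C(=O)[C:1]([C:8](Cl)=[CH2:7])=[CH2:6].O=[S:4]=O`. As drawn, from left to right, this step is a cheletropic loss of sulfur dioxide from a 3-sulfolene to a diene. We can read the bookkeeping straight off the two sides. C7-S4 and C6-S4 break, C7-C8 and C1-C6 rise to double bonds, and C8-C1 drops to a single bond. On the right stand sulfur dioxide and the open chain, which still has the dimethylamide group on C1 and the chlorine on C8.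

What would one predict from the drawing alone? From the structures one would expect the dimethylamide group and the chlorine to pull electron density out of the alkene. That should slightly weaken the carbon-sulfur bonds. The barrier should then lie somewhat under that of the unsubstituted ring. The forecaster reasoned that breaking two bonds to sulfur at once would still be costly. For the whole step, the forecaster reasoned that two carbon-sulfur bonds would be traded for one extra pi bond in a conjugated diene. It expected that exchange to be uphill in electronic energy. It thought the neighbouring amide and chlorine would twist the diene out of plane and cost some conjugation.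

Now we need an energy on the board. What follows is electronic energy at ωB97M-V/def2-TZVP on geometries from B3LYP-D3(BJ)/def2-SVP in the gas phase wherever nothing else is named, with each barrier counted from the reactant at its lowest located minimum. For the saddle point of this step, the calculation gives a 35.4 kcal/mol barrier in electronic energy above the reactant at its lowest located minimum at ωB97M-V/def2-TZVP//B3LYP-D3(BJ)/def2-SVP in the gas phase. The blind forecast of 34.0 kcal/mol for the barrier in electronic energy above the reactant at its lowest located minimum at ωB97M-V/def2-TZVP//B3LYP-D3(BJ)/def2-SVP in the gas phase lies 1.4 kcal/mol under the calculated value and counts as a hit.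

Let us now keep the structures where they are and vary only the method. With the saddle point and the minima on both sides kept as optimised at B3LYP-D3(BJ)/def2-SVP, the barrier in electronic energy above the reactant at its lowest located minimum in the gas phase comes to 20.3 kcal/mol at B3LYP-D3(BJ)/def2-SVP, 23.9 kcal/mol at B3LYP/6-31G(d), 26.2 kcal/mol at B3LYP-D3(BJ)/def2-TZVP, 29.6 kcal/mol at M06-2X/6-311+G(d,p) and 35.4 kcal/mol at ωB97M-V/def2-TZVP. We can write each entry against the method of the geometries. Set against B3LYP-D3(BJ)/def2-SVP, B3LYP/6-31G(d)//B3LYP-D3(BJ)/def2-SVP raises the barrier, counted from the reactant at its lowest located minimum, by 3.6 kcal/mol, both in electronic energy in the gas phase. Next on the board, set against B3LYP-D3(BJ)/def2-SVP, B3LYP-D3(BJ)/def2-TZVP//B3LYP-D3(BJ)/def2-SVP raises the barrier, counted from the reactant at its lowest located minimum, by 5.9 kcal/mol, both in electronic energy in the gas phase. For the third entry, set against B3LYP-D3(BJ)/def2-SVP, M06-2X/6-311+G(d,p)//B3LYP-D3(BJ)/def2-SVP raises the barrier, counted from the reactant at its lowest located minimum, by 9.3 kcal/mol, both in electronic energy in the gas phase.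

Where does the step lead? The computed path ends on a reaction energy of 15.3 kcal/mol in electronic energy between the minima at the two ends of the path at ωB97M-V/def2-TZVP//B3LYP-D3(BJ)/def2-SVP in the gas phase. Beside it we write a reaction energy of 3.1 kcal/mol in electronic energy between the minima at the two ends of the path at B3LYP-D3(BJ)/def2-SVP in the gas phase. The final entry is a reaction energy of 17.8 kcal/mol in electronic energy between the separate, relaxed molecules of the two sides at ωB97M-V/def2-TZVP//B3LYP-D3(BJ)/def2-SVP in the gas phase. On the energy of the whole step, the blind forecast of 12.0 kcal/mol for the reaction energy in electronic energy between the separate, relaxed molecules of the two sides at ωB97M-V/def2-TZVP//B3LYP-D3(BJ)/def2-SVP in the gas phase lies 5.8 kcal/mol under the calculated value.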